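Student: How does `CC(=O)O[C:5]1=[C:3](C)[O:10][C:1](=[O:6])[C:4]1=[O:7]` lose carbon monoxide, and how high is the climb on the way?

Tutor: Start with the drawing, because a good deal can be read from it. The ring has five atoms. Going round it you meet C5, C3, O10, C1 and C4. C5 carries the acetoxy group and C3 carries a methyl group, and a double bond joins these two carbons. O10 links C3 to C1. C1 bears the carbonyl oxygen O6 and C4 bears the carbonyl oxygen O7, which puts two carbonyl carbons side by side. Two bonds break, O10-C1 and C1-C4. C1 departs with O6 as carbon monoxide, `[C-]#[O+]`, and the rest of the ring opens to `CC(=O)O[C:5](=[C:4]=[O:7])[C:3](C)=[O:10]`. In that product C4 and O7 form the ketene end, and O10 is the carbonyl oxygen of the ketone on C3. C4-C5 rises to a double bond, C5-C3 drops to a single bond, O10-C3 rises to a double bond and C1-O6 rises to a triple bond.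

Before any numbers, it helps to hear what someone might reason from this drawing alone. The forecaster reasoned that C1-C4 should be weak because it joins two adjacent carbonyl carbons. The forecaster assumed that O10-C1 would be stronger because the lone pair of O10 would stabilise C1 while the two stayed attached. It expected C1-C4 to change before O10-C1. It concluded that the whole change should run in one smooth stage. The forecaster pictured a transition state roughly midway between reactant and product. It argued that conjugation in the emerging product should lower the transition state. It inferred a barrier height from the heating that such extrusions should need.

Now we can walk the path from the reactant end to the product end. For the energies, barriers are counted from the minimum at the reactant end of the path; unless something else is named they are given in electronic energy, in the gas phase, at B3LYP-D3(BJ)/def2-SVP. For the bonds, bond orders are Wiberg bond orders in the IAO basis. What to look at is the pair of bonds holding C1 in the ring. At 25% of the stretch of the path in which the bonds change the electronic energy at B3LYP-D3(BJ)/def2-SVP in the gas phase is 23.3 kcal/mol above the minimum at the reactant end of the path, with O10-C1 at 1.86 Å (bond order 0.46), C1-C4 at 1.79 Å (0.67).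

Next comes the question of sequence between these two bonds. Along the path, O10-C1 reaches half of its change at 24% of the stretch of the path in which the bonds change, and C1-C4 reaches half of its change at 41% of that stretch. The blind forecast that C1-C4 would change before O10-C1 along the path does not hold: along the path O10-C1 changes before C1-C4. The forecast that the path would run in one stage holds: the path runs in one stage.

Where, then, is the summit? The transition state comes at 54% of the stretch of the path in which the bonds change. The blind forecast that the transition state would be central does not hold: judged by how far the bond changes have come, the transition state is late.

And how high is it? The calculation arrives at a barrier in electronic energy above the minimum at the reactant end of the path at B3LYP-D3(BJ)/def2-SVP in the gas phase that comes to 30.8 kcal/mol, and beside it stands a barrier in electronic energy above the minimum at the reactant end of the path at ωB97M-V/def2-TZVP//B3LYP-D3(BJ)/def2-SVP in the gas phase that comes to 30.2 kcal/mol. As for the height, the blind forecast of 31.0 kcal/mol for the barrier in electronic energy above the minimum at the reactant end of the path at B3LYP-D3(BJ)/def2-SVP in the gas phase was 0.2 kcal/mol too high, which counts as a hit.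

Past the transition state, the atom to watch is C1 once more. At 98% of the stretch of the path in which the bonds change the electronic energy at B3LYP-D3(BJ)/def2-SVP in the gas phase is 28.1 kcal/mol above the minimum at the reactant end of the path, with O10-C1 at 2.54 Å (bond order 0.06), C1-C4 at 2.76 Å (0.04).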